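Which bonds change? I take the step as drawn: `COc1ccc([N+:3]([CH-:9][C:1](C)=[CH2:4])=[CH2:7])cc1>>COc1ccc([N:3]2[CH:9]=[C:1](C)[CH2:4][CH2:7]2)cc1`. C7-C4 forms. No bond breaks. C9-C1 rises to a double bond. N3-C7 drops to a single bond, and C1-C4 drops to a single bond. The reactant carries a formal plus on N3 and a formal minus on C9, and the product carries neither charge. N3 carries C7 and C9, C9 carries C1, and C1 carries C4, so the new bond closes a ring. The product holds a five-membered ring.

As drawn, from left to right, this step is a 1,5-electrocyclisation of a C-vinyl azomethine ylide.

Now my questions. How high is the barrier of this step? What happens to that number when I change the kind of energy? What happens when I change the level?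

I need an energy now. What follows is electronic energy at ωB97M-V/def2-TZVP on geometries from B3LYP-D3(BJ)/def2-SVP in the gas phase wherever nothing else is named, with each barrier counted from the reactant at its lowest located minimum. My starting number is a barrier in electronic energy above the reactant at its lowest located minimum at ωB97M-V/def2-TZVP//B3LYP-D3(BJ)/def2-SVP in the gas phase that comes to 8.4 kcal/mol. I keep that saddle point and go through the kinds of energy one at a time.

Zero-point energy comes in next, and I write down a barrier in electronic energy with zero-point energy above the reactant at its lowest located minimum at ωB97M-V/def2-TZVP//B3LYP-D3(BJ)/def2-SVP in the gas phase that comes to 8.3 kcal/mol. Enthalpy is the next kind, with a barrier in enthalpy above the reactant at its lowest located minimum at ωB97M-V/def2-TZVP//B3LYP-D3(BJ)/def2-SVP in the gas phase that comes to 7.8 kcal/mol. Free energy then gives a barrier in free energy (harmonic, 1 atm) above the reactant at its lowest located minimum at ωB97M-V/def2-TZVP//B3LYP-D3(BJ)/def2-SVP in the gas phase that comes to 9.1 kcal/mol.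

I turn to the low modes. In the treatment after Grimme, each vibration's entropy lies between that of a harmonic oscillator and that of a free rotor, the softer the vibration the closer to the rotor, while zero-point energy and enthalpy stay harmonic. That treatment brings me to a barrier in free energy (low modes after Grimme, 1 atm) above the reactant at its lowest located minimum at ωB97M-V/def2-TZVP//B3LYP-D3(BJ)/def2-SVP in the gas phase that comes to 8.8 kcal/mol.

The standard state is my last change of this sort. The harmonic treatment now gives a barrier in free energy (harmonic, 1 M) above the reactant at its lowest located minimum at ωB97M-V/def2-TZVP//B3LYP-D3(BJ)/def2-SVP in the gas phase that comes to 9.1 kcal/mol. The low-mode treatment gives a barrier in free energy (low modes after Grimme, 1 M) above the reactant at its lowest located minimum at ωB97M-V/def2-TZVP//B3LYP-D3(BJ)/def2-SVP in the gas phase that comes to 8.8 kcal/mol.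

Next I hold the geometries still and change only the level. Keeping the structures of the saddle point and of the minima on both sides as B3LYP-D3(BJ)/def2-SVP gave them, the barrier in electronic energy above the reactant at its lowest located minimum in the gas phase is 8.4 kcal/mol at B3LYP-D3(BJ)/def2-SVP, 9.1 kcal/mol at M06-2X/6-311+G(d,p), 9.4 kcal/mol at M06-2X/def2-TZVP, 7.4 kcal/mol at PBE0-D3(BJ)/def2-SVP and 8.4 kcal/mol at ωB97M-V/def2-TZVP. Now I measure against the geometry's own level. Set against B3LYP-D3(BJ)/def2-SVP, M06-2X/6-311+G(d,p)//B3LYP-D3(BJ)/def2-SVP moves the barrier, counted from the reactant at its lowest located minimum, by 0.7 kcal/mol, which counts as about the same, both in electronic energy in the gas phase. I do the same for the remaining pairing. Set against B3LYP-D3(BJ)/def2-SVP, M06-2X/def2-TZVP//B3LYP-D3(BJ)/def2-SVP moves the barrier, counted from the reactant at its lowest located minimum, by 1.0 kcal/mol, which counts as about the same, both in electronic energy in the gas phase.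

Where does the step lead? The path has a reaction energy in electronic energy between the minima at the two ends of the path at B3LYP-D3(BJ)/def2-SVP in the gas phase that comes to -43.0 kcal/mol. The calculation reaches a reaction energy in electronic energy between the minima at the two ends of the path at ωB97M-V/def2-TZVP//B3LYP-D3(BJ)/def2-SVP in the gas phase that comes to -46.8 kcal/mol.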